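Notes on one step, for later use. The bonds to make and break, read off `Brc1ccc([C:6]#[N+:5][CH2-:8])cc1.C[N:2]=[CH2:9]>>C[N:2]1[CH2:8][N:5]=[C:6](c2ccc(Br)cc2)[CH2:9]1`: on the make side C6-C9 and C8-N2, on the break side nothing outright. C9-N2 drops to a single bond and C6-N5 drops from a triple to a double bond in the same step. As drawn, from left to right, this step is a 1,3-dipolar cycloaddition of a nitrile ylide to an imine.

Reading the atoms once, slowly. In the ylide, C8 is a methylene end on N5, with the formal minus charge on C8 and the formal plus charge on N5. N5 is triply bonded to C6, and C6 holds the bromophenyl ring. In the imine, C9 is the methylene end and N2 carries the methyl group. The new connections are C8 to N2 and C6 to C9. The drawn product has a five-membered ring of N2, C8, N5, C6 and C9, with the bromophenyl ring on C6, the methyl group on N2 and no formal charges.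

The geometries come from B3LYP-D3(BJ)/def2-SVP: the saddle point and the minima on both sides were optimised there, and each other level in these notes is a single point on those geometries. Open questions: how high is this barrier, how far does the number differ from level to level, and what does the reaction energy come to at each of them?

The level is B3LYP-D3(BJ)/def2-SVP in the gas phase, the energies are given in electronic energy and a barrier is counted from the separated molecules, unless something else is named. For the saddle point, the calculation finds a 2.5 kcal/mol barrier at B3LYP-D3(BJ)/def2-SVP in the gas phase, in electronic energy, above the separated molecules. The step as a whole comes with a reaction energy of -64.9 kcal/mol at B3LYP-D3(BJ)/def2-SVP in the gas phase, in electronic energy, between the separate, relaxed molecules of the two sides.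

Now the other levels in turn. Next stop: B3LYP/6-31G(d). The saddle point here carries a 7.6 kcal/mol barrier at B3LYP/6-31G(d)//B3LYP-D3(BJ)/def2-SVP in the gas phase, in electronic energy, above the separated molecules. Against the geometry's own level, from B3LYP-D3(BJ)/def2-SVP to B3LYP/6-31G(d)//B3LYP-D3(BJ)/def2-SVP the barrier, counted from the separated molecules, rises by 5.1 kcal/mol; both barriers are in electronic energy in the gas phase. For the step as a whole, note down a reaction energy of -60.0 kcal/mol at B3LYP/6-31G(d)//B3LYP-D3(BJ)/def2-SVP in the gas phase, in electronic energy, between the separate, relaxed molecules of the two sides.

On to the other family of names. What number does ωB97X-D/def2-SVP give for the same saddle point? It gives a 4.8 kcal/mol barrier at ωB97X-D/def2-SVP//B3LYP-D3(BJ)/def2-SVP in the gas phase, in electronic energy, above the separated molecules. From B3LYP-D3(BJ)/def2-SVP to ωB97X-D/def2-SVP//B3LYP-D3(BJ)/def2-SVP the barrier, counted from the separated molecules, rises by 2.3 kcal/mol; both barriers are in electronic energy in the gas phase. The two ends of the step come out with a reaction energy of -73.9 kcal/mol at ωB97X-D/def2-SVP//B3LYP-D3(BJ)/def2-SVP in the gas phase, in electronic energy, between the separate, relaxed molecules of the two sides.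

One level remains, ωB97M-V/def2-TZVP, and the same questions go to it. The saddle point comes out with a 5.1 kcal/mol barrier at ωB97M-V/def2-TZVP//B3LYP-D3(BJ)/def2-SVP in the gas phase, in electronic energy, above the separated molecules. From B3LYP-D3(BJ)/def2-SVP to ωB97M-V/def2-TZVP//B3LYP-D3(BJ)/def2-SVP the barrier, counted from the separated molecules, rises by 2.6 kcal/mol; both barriers are in electronic energy in the gas phase. For the two ends of the step, the entry in my notes is a reaction energy of -69.8 kcal/mol at ωB97M-V/def2-TZVP//B3LYP-D3(BJ)/def2-SVP in the gas phase, in electronic energy, between the separate, relaxed molecules of the two sides.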